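`CC[C:5](CC)([CH2:7]C(F)F)[S@@:2](C)=[O:8]`

H7-O8, H7-C7 and C5-S2 are the bonds to be made and broken in `CC[C:5](CC)([CH2:7]C(F)F)[S@@:2](C)=[O:8]>>CC[C:5](CC)=[CH:7]C(F)F.C[S:2][OH:8]`.

The step drawn here, read from left to right, is a sulfoxide syn elimination.

Which of these bonds form and which break? H7-O8 forms; H7-C7 and C5-S2 break. H7 passes from C7 to O8, and S2 leaves C5, taking O8 with it. C7-C5, drawn single in the reactant, rises to a double bond in the product.

What does the reactant carry at its reacting atoms? It is the sulfoxide `CC[C:5](CC)([CH2:7]C(F)F)[S@@:2](C)=[O:8]`. S2 bears a methyl group and O8, with the sulfur-oxygen bond drawn double and the configuration at sulfur defined. C5, the carbon on sulfur, bears two ethyl groups and C7. C7 is a methylene carbon that carries a difluoromethyl group.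

What comes out of the step? Two molecules do. The alkene `CC[C:5](=[CH:7]C(F)F)CC` has the two ethyl groups on C5, and a hydrogen and the difluoromethyl group on C7. The other molecule, `C[S:2][OH:8]`, has a methyl group on S2 and its sulfur-oxygen bond drawn single.

Every structure stays as optimised in the gas phase; a solvent model changes the energy alone; one level serves throughout, B3LYP-D3(BJ)/def2-SVP, and the energies are electronic; each barrier stands above the reactant at its lowest located minimum. This step's barrier is 20.3 kcal/mol in the gas phase and 21.7 kcal/mol in a conductor-like polarizable continuum model of acetonitrile, and the shift is +1.4 kcal/mol. Taking the 127 counted steps of the class together, the median shift of the barrier is +2.0 kcal/mol; eight of ten lie between +0.8 kcal/mol and +3.0 kcal/mol; this step is not one of the counted; it lies within that span. When a further step of the class is taken up, the barrier in the gas phase plus 2.0 kcal/mol serves as the estimate of the one in the conductor-like model of acetonitrile; the margin that goes with the estimate is 1.2 kcal/mol (so far does the span reach from its median); the margin speaks of the shift alone and leaves open whether the continuum model is right; with 1.2 kcal/mol of margin on 2.0 kcal/mol, eight cases of ten share the sign of the shift, while its size runs from +0.8 kcal/mol to +3.0 kcal/mol: which way is settled, how far is not. With this step's own numbers the rule reads 20.3 kcal/mol plus 2.0 kcal/mol, or 22.3 kcal/mol; in the conductor-like model of acetonitrile the calculation finds 21.7 kcal/mol; the gap, 0.6 kcal/mol, lies inside the margin; without the 2.0 kcal/mol of the rule the gap is 1.4 kcal/mol. B3LYP-D3(BJ)/def2-SVP puts this step's gas-phase barrier too low: on the same geometries ωB97M-V/def2-TZVP gives 30.6 kcal/mol.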